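How high a barrier stands between these two partners and one new carbon-carbon bond? Here is the step as drawn: `c1c(cc2c(NC(=O)/C2=C2\N(C(=S)SC2)[C@H](C(O)=O)[CH2:3])c1)Br.N#C[CH:9]=[CH2:7]>>N1(/C(=C2/c3c(NC2=O)ccc(c3)Br)CSC1=S)[C@@H]([CH2:3][CH2:7][CH:9]C#N)C(=O)O`.

I read the left side first. The substrate carries its unpaired electron on C3, a methylene carbon. Its neighbour holds a carboxylic acid group and the nitrogen of a five-membered ring. Now the acrylonitrile. C7 is its methylene end, and C9 bears the cyano group. Which bonds change? C3-C7 forms. Nothing breaks as drawn. C7-C9 turns into a single bond. On the right, the unpaired electron sits on C9, beside the cyano group. I have the bookkeeping settled.

The step is an addition of a carbon radical to an alkene that carries an acceptor group.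

Two questions remain open for me. How far apart are C3 and C7 in the transition state? And what has happened to the alkene bond there?

I take the new bond now. The transition state has a C3-C7 separation of 2.31 Å in the transition structure, and the product has C3-C7 of length 1.53 Å at the end of the path. Next I turn to the alkene bond and set the three pictures side by side. The calculation gives C7-C9 measuring 1.33 Å at the path's start, C7-C9 measuring 1.35 Å at the saddle and C7-C9 measuring 1.49 Å at the product end of the path.

Geometry is done, and I move on to energy. For what comes now, the scale is gas-phase electronic energy, from the complex of the two partners. The source of both energies and geometries is OrbMol v2 (a neural network potential).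

How high is the climb to that saddle point? I find a 4.2 kcal/mol barrier. And where does the step come out? I write down a reaction energy that comes to -32.0 kcal/mol between the minima at either end. The barrier starts from a single conformer and arrangement of the partners, and a lower one is not ruled out. The potential aims to copy ωB97M-V/def2-TZVPD.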